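`CC(C)C[C:9](/[CH:7]=[N:6]/C)=[CH:1]/[O:3][C:8](C)=O>>CC(C)C/[C:9](=[CH:7]/[N:6](C)[C:8](C)=O)[CH:1]=[O:3]`

`C/[N:6]=[CH:7]/[C:9]([N+](=O)[O-])=[CH:1]\[O:3][C:8](C)=O>>C[N:6](/[CH:7]=[C:9](/[N+](=O)[O-])[CH:1]=[O:3])[C:8](C)=O`

Taken from left to right as drawn, the one reaction is a 1,5-shift of an acyl group from oxygen to nitrogen and so is the other.

The isobutyl member and the nitro member share the same working parts. On the left-hand side of each, the acetyl group is joined through its carbonyl carbon C8 to O3; O3 is bonded to C1, C1 is double-bonded to C9, C9 is bonded to C7, and C7 is double-bonded to N6, which holds a methyl group. On the right-hand side of each stands an amide at N6, and C1 with O3 is now an aldehyde group. N6-C8 forms and O3-C8 breaks. C7-C9 rises to a double bond, and so does C1-O3. N6-C7 drops to a single bond, and so does C9-C1.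

The one changed group stands on C9, on both sides of each reaction: an isobutyl group in the isobutyl member, joined through its methylene carbon, and a nitro group in the nitro member, joined through its nitrogen. C9 is itself an atom whose bonds change, C7-C9 and C9-C1. From the new bond N6-C8 and the lost bond O3-C8 the group stands further off: N6 and O3 each lie two bonds from C9.

One definition serves both members: right-hand side less left-hand side, taken between the reactant and the product, each at its lowest located minimum; the structures of reactants and products were optimised once, in the gas phase, and both media use them; what is compared throughout is the electronic reaction energy at B3LYP-D3(BJ)/def2-SVP; two reaction energies within 1.0 kcal/mol of each other are too close to call; otherwise the more negative one is named as the lower.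

The isobutyl member has a reaction energy of -5.3 kcal/mol in the gas phase, the nitro member one of -14.1 kcal/mol; the difference comes to 8.8 kcal/mol, and the lower value belongs to the nitro member.

In a conductor-like polarizable continuum model of toluene the reaction energy of the isobutyl member is -6.4 kcal/mol and that of the nitro member -15.6 kcal/mol; the two differ by 9.2 kcal/mol, with the nitro member the lower.

The difference, the nitro member's reaction energy less the isobutyl member's, is itself a reaction energy: that of a formal exchange, the nitro member's reaction run forwards and the isobutyl member's run backwards.

As the medium changes, the isobutyl member's reaction energy shifts by -1.1 kcal/mol, the nitro member's by -1.5 kcal/mol; with its sign, the difference is -8.8 kcal/mol before and -9.2 kcal/mol after the change, 0.4 kcal/mol apart.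

The count for this class covers 168 pairs built from 147 reactions: 0.6 kcal/mol is the median size of a difference's change, 1.0 kcal/mol that of a reaction energy's shift; in eight pairs out of ten the change is 1.2 kcal/mol or less; a lower member can be named in the gas phase in 107 pairs: in the conductor-like model of toluene the same member is lower in 95, the other in none, and the call is too close in 12; this pair was itself counted.

If the pair is a new one of this class, carry the difference in the gas phase over unchanged; eight times out of ten the difference in the conductor-like model of toluene lies within 1.2 kcal/mol of that; in 95 of the 107 ranked pairs the lower member stays the same; for a single reaction energy the median shift is 1.0 kcal/mol, above the difference's 0.6 kcal/mol yet under two times that; the counts compare one setting with the other and give no verdict on the continuum model.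

This pair's own difference changes by 0.4 kcal/mol between the two settings, within the rule's 1.2 kcal/mol; the ranking is the same both times: the nitro member lies lower in the gas phase and in the conductor-like model of toluene.

How often such an estimate holds was counted on some computed cases of the class; for further cases it may hold less often.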